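Which bonds have to be made and broken in `COC(=O)O[C:7]1=[CH:3][CH:6]=[CH:4][C@:9]1(C)[C:2](=O)OC>>COC(=O)O[C@@:7]1([C:2](=O)OC)[CH:3]=[CH:6][CH:4]=[C:9]1C`? C2-C7 forms. C2-C9 breaks. The step drawn here, read from left to right, is a [1,5]-sigmatropic shift of an acyl group around a cyclopentadiene ring. What are you looking at on the left? The reactant, `COC(=O)O[C:7]1=[CH:3][CH:6]=[CH:4][C@:9]1(C)[C:2](=O)OC`, is a five-membered carbon ring built from C7, C3, C6, C4 and C9. You can count two double bonds in that ring, one between C7 and C3 and one between C6 and C4. C9 is the one saturated ring carbon, and it is a stereocentre. It bears a methyl group and a methyl ester group, and C2 is the carbonyl carbon of that ester. C7 bears no hydrogen; its substituent is the oxygen of a methyl carbonate group. C3, C6 and C4 each bear one hydrogen. Where does the ester group end up? C9 and C7 are neighbours in the ring, and C2 leaves the one for the other, taking its carbonyl oxygen and methoxy group along. What happens to the double bonds of the ring? C7-C3 drops to a single bond, and so does C6-C4. C3-C6 rises to a double bond, and so does C9-C4. What is new in the product, `COC(=O)O[C@@:7]1([C:2](=O)OC)[CH:3]=[CH:6][CH:4]=[C:9]1C`? C7 is now the saturated ring carbon and the stereocentre, bearing the carbonate oxygen and the ester group side by side, while C9 is a ring alkene carbon bearing the methyl group.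

The geometries come from B3LYP-D3(BJ)/def2-SVP; the barriers, electronic energies in the gas phase, count from the reactant at its lowest located minimum. 31.5 kcal/mol at B3LYP/def2-SVP, 30.2 kcal/mol at B3LYP-D3(BJ)/def2-SVP: this step's barrier moves by -1.3 kcal/mol between the two. In its class, 60 steps computed alike, the same change comes to +0.3 kcal/mol in the median and to between -0.4 kcal/mol and +1.2 kcal/mol in eight of ten: this step lies under the lower end of that span. Between B3LYP/def2-SVP and B3LYP-D3(BJ)/def2-SVP the class's median move is small, +0.3 kcal/mol: on a next step of this class computed alike it is the allowance that counts: 0.9 kcal/mol around the barrier at B3LYP/def2-SVP with the median added, as in eight of ten or more of these steps. For this step the sum did not come within the allowance: 31.8 kcal/mol, 1.6 kcal/mol from its barrier at B3LYP-D3(BJ)/def2-SVP.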